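On seeing `CCC(C)=C=N` next to `[H]/N=C/C(C)=C/C`, the forecaster thought of a hydrogen shift inside one molecule. Here is the step with its labels: `C[CH2:9][C:5](C)=[C:1]=N>>[H]/N=[CH:1]/[C:5](C)=[CH:9]/C`. In the reactant H9 is bonded to C9, and C9 is bonded to C5. C5 bears a methyl group and is doubly bonded to C1, which is doubly bonded to nitrogen. In the product the former H9 is bonded to C1. So C9-H9 breaks and C1-H9 forms.

The forecaster pictured H9 bridging C9 and C1 in a tight four-atom arrangement. It reasoned that a shift of this kind would find no good orbital overlap and would demand much distortion of the carbon skeleton. Both partial bonds to H9 should then be long and weak. From this the forecaster expected a barrier above those of ordinary pericyclic rearrangements. The forecaster argued that the product would profit from conjugation and from giving up the cumulated double bonds, so that energy should be released. That release, it thought, might pull the transition state somewhat toward the reactant side. Against this the forecaster reasoned that hydrogen transfers between two carbons would be close to symmetric by nature. It therefore expected two partial bonds of similar length, with C1-H9 expected to be a little the shorter. The transition state was guessed to be central.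

Bond orders (Wiberg, IAO basis) and IAO charges are ours, at B3LYP-D3(BJ)/def2-SVP on the geometries of the RGD1 data set. The saddle point and the energies are that set's own: electronic energies at B3LYP-D3/TZVP in the gas phase, each side as the set optimised it. The set assigned the saddle point to this reaction with a trained classifier, and it reports no path followed from it at a DFT level. In the set the step runs the other way round, from the side told here as the product; the barrier at the set's level is counted from the set's own energies of the saddle point and of the side told here as the reactant.

The geometry comes before the energies. At the saddle point the reacting atoms form a ring of four atoms. The breaking bond in the optimised structure shows C9-H9 at 1.52 Å at the transition state. On that length, the forecast of 1.46 Å for C9-H9 came out 0.06 Å too short, which counts as a hit. The forming bond shows C1-H9 at 1.41 Å. The forecast of 1.42 Å for C1-H9 came out 0.01 Å too long, which counts as a hit.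

How much bonding does H9 keep to each carbon? The bond orders show a C9-H9 bond order of 0.43 and a C1-H9 bond order of 0.46. The carbon skeleton responds as well, with a C5-C1 bond order of 1.49 and a C5-C9 bond order of 1.27. As shares of the whole change, C9-H9 stands at 55% of its change in bond order, and C1-H9 stands at 50% of its change in bond order. On average the two forming and breaking bonds stand at 52% of their change in bond order. As to where the saddle point stands between the two sides, the blind forecast that the transition state would be central holds: the transition state is central.

Now the energies. Between reactant and product the calculation finds a -8.5 kcal/mol reaction energy. For the back reaction there is a reverse barrier above the product that comes to 74.2 kcal/mol. In the forward direction the shift of H9 has a barrier of 65.7 kcal/mol above the reactant. Against this number, the blind forecast of 58.0 kcal/mol for the barrier came out 7.7 kcal/mol too low.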